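`C[C:5](C)=[S+:1][O-:2].Clc1cccc([C:7]#[CH:4])c1`

Let me read the left side first. C5 carries two methyl groups and a double bond to S1. S1 carries O2. S1 is drawn with a plus sign and O2 with a minus sign. C5, S1 and O2 make a chain of three atoms. The other molecule has a carbon-carbon triple bond, C7-C4. C7 carries the aryl ring, a benzene ring with a chlorine meta to that bond. C4 carries a hydrogen. I write the step down as drawn: `C[C:5](C)=[S+:1][O-:2].Clc1cccc([C:7]#[CH:4])c1>>C[C:5]1(C)[S:1][O:2][CH:4]=[C:7]1c1cccc(Cl)c1`. As drawn, from left to right, this step is a 1,3-dipolar cycloaddition of a sulfine (a thiocarbonyl oxide) to an alkyne.

Now the bookkeeping, atom by atom. Two bonds form: C5-C7 and O2-C4. C5-S1 drops to a single bond. C7-C4 is drawn triple on the left and double on the right. On the right C5 still holds both methyl groups, and C7 still holds the aryl ring. The hydrogen stays on C4. S1 and O2 are drawn there without their signs. Every atom on the left stands on the right. The drawn product has a five-membered ring, and I trace it: C5, S1, O2, C4, C7, and back to C5.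

The drawing has taken me as far as it can. I need a yardstick for the energies. Here the level is B3LYP-D3(BJ)/def2-SVP in the gas phase, energies are told in electronic energy and a barrier is measured from the complex of the two partners, save where something else is named. I need one for the bonds too: bond orders are Wiberg bond orders in the IAO basis.

Where does the transition state lie? The transition state is reached at 36% of the stretch of the path in which the bonds change. I look there at the two forming bonds, C5-C7 and O2-C4. At 36% of the stretch of the path in which the bonds change, the electronic energy at B3LYP-D3(BJ)/def2-SVP in the gas phase is 20.8 kcal/mol above the complex of the two partners, with C5-C7 at 2.49 Å (bond order 0.24), O2-C4 at 1.88 Å (0.44). How far have the bond changes come at this point as a whole? Judged by how far the bond changes have come at the transition state, 32% on average (under 40% early, over 60% late), the transition state is early; the per cent of the stretch says where it lies on the way, which is another measure. How high is this saddle point? The calculation puts it at a barrier of 20.8 kcal/mol at B3LYP-D3(BJ)/def2-SVP in the gas phase, in electronic energy, above the complex of the two partners. Beside it stands a barrier of 29.7 kcal/mol at ωB97M-V/def2-TZVP//B3LYP-D3(BJ)/def2-SVP in the gas phase, in electronic energy, above the complex of the two partners. The path has a single stage.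

I move on along the path and return to C5-C7 and O2-C4. In the calculation, at 75% of the stretch of the path in which the bonds change, the electronic energy at B3LYP-D3(BJ)/def2-SVP in the gas phase is 9.7 kcal/mol below the complex of the two partners, with C5-C7 at 2.02 Å (bond order 0.72), O2-C4 at 1.41 Å (1.00). From the point at 75% of that stretch the energy has 38.0 kcal/mol yet to fall to the minimum at the product end of the path. The step as a whole comes to a reaction energy of -47.7 kcal/mol at B3LYP-D3(BJ)/def2-SVP in the gas phase, in electronic energy, between the minima at the two ends of the path. Oxidised sulfur needs a larger basis than def2-SVP. B3LYP-D3(BJ)/def2-SVP puts this step's reaction energy too low: on the same geometries ωB97M-V/def2-TZVP gives -39.1 kcal/mol.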